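What sits around the reacting atoms in `C[N+:2](C)([CH2:6][CH3:5])[CH-:1][c:3]1ccncc1>>[CH2:5]=[CH2:6].C[N:2](C)[CH2:1][c:3]1ccncc1`? N2 carries a positive formal charge and four carbon groups: two methyl groups, an ethyl group attached through C6, and C1. C1 bears the negative formal charge and one hydrogen, and it is bonded to C3, the carbon of a pyridine ring opposite the ring nitrogen. As drawn, from left to right, this step is an alpha',beta elimination of a free ammonium ylide over five centres, the ylide carbon taking the beta hydrogen, giving an alkene and a tertiary amine. Which atoms should you watch on the left? Take the ethyl group: C6 is its methylene end on N2, and C5 is its methyl end, with H5 among its three hydrogens. What do you find on the right? There are two separate molecules. One is ethene, made up of C5 and C6, each with two hydrogens. The other is the amine, in which a neutral N2 is bonded to two methyl groups and C1, and C1 is a neutral methylene carbon between N2 and C3, bearing the former H5 and its original hydrogen. Which bond is new? H5-C1 forms. Which are gone? H5-C5 breaks, with H5 passing from C5 to C1, and C6-N2 breaks. C5-C6 rises to a double bond. The geometries come from B3LYP-D3(BJ)/def2-SVP and stay the same at both levels; by reaction energy is meant the difference between the separate, relaxed molecules of the two sides; the energies are electronic, in the gas phase. The reaction energy of this step is -29.3 kcal/mol at B3LYP/def2-SVP, -21.6 kcal/mol at B3LYP-D3(BJ)/def2-SVP: a shift of +7.7 kcal/mol. Among the 34 steps counted for this class, the median shift is +7.7 kcal/mol, with eight of ten between +6.8 kcal/mol and +7.9 kcal/mol; this step is among those counted and lies inside that span. As to a further step of the class, the reaction energy at B3LYP-D3(BJ)/def2-SVP is estimated as the one at B3LYP/def2-SVP plus 7.7 kcal/mol, with a margin of 0.9 kcal/mol, as far as that span reaches from the median; what the margin covers is the shift's spread among the counted steps, not the error of either level. On this step -29.3 kcal/mol plus 7.7 kcal/mol gives -21.6 kcal/mol, which is the value computed at B3LYP-D3(BJ)/def2-SVP to the tenth.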